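`CC(=O)[C:2]#[N+:8][O-:3].CN(C)C(=O)[C:1]#[N:6]`

Look at the two carbons that will react: an acetyl group sits on C2 and a dimethylamide group sits on C1, each joined through its carbonyl carbon, in the reaction as drawn: `CC(=O)[C:2]#[N+:8][O-:3].CN(C)C(=O)[C:1]#[N:6]>>CC(=O)[c:2]1[n:8][o:3][c:1](C(=O)N(C)C)[n:6]1`. As drawn, from left to right, this step is a 1,3-dipolar cycloaddition of a nitrile oxide to a nitrile.

The nitrile oxide `CC(=O)[C:2]#[N+:8][O-:3]` is a short straight run of three atoms, C2, N8 and O3, with a triple bond C2-N8, a formal plus charge on N8 and a formal minus charge on O3. The nitrile `CN(C)C(=O)[C:1]#[N:6]` carries a triple bond N6-C1, and N6 is a bare end with nothing else attached. On the product side stands one neutral molecule, `CC(=O)[c:2]1[n:8][o:3][c:1](C(=O)N(C)C)[n:6]1`, with a five-membered ring of two carbons, two nitrogens and one oxygen. In that ring N6 lies between C2 and C1, and O3 lies between N8 and C1. The new bond C2-N6 forms between the carbon of the nitrile oxide and the nitrogen of the nitrile. The new bond O3-C1 forms between the oxygen of the nitrile oxide and the carbon of the nitrile. No bond is cut outright on the way across. In the drawn ring, C2-N8 drops to a double bond, and N6-C1 drops to a double bond.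

By reaction energy is meant the difference between the separate, relaxed molecules of the two sides; electronic energies in the gas phase are used throughout; the geometries come from B3LYP-D3(BJ)/def2-SVP and stay the same at both levels. At M06-2X/def2-TZVP this step's reaction energy is -54.7 kcal/mol; at ωB97M-V/def2-TZVP it is -57.7 kcal/mol: a shift of -3.0 kcal/mol. Among the 66 steps counted for this class, the shift has a median of -3.9 kcal/mol, eight of ten from -4.5 kcal/mol to -2.7 kcal/mol; this step is among those counted and lies inside that span. Given a further step of the class, take 3.9 kcal/mol off the value at M06-2X/def2-TZVP, and the result estimates that step's reaction energy at ωB97M-V/def2-TZVP, allowing 1.2 kcal/mol, as far as that span reaches from the median; that margin is on the change of level alone. On this step: -54.7 kcal/mol less 3.9 kcal/mol gives -58.6 kcal/mol, against -57.7 kcal/mol at ωB97M-V/def2-TZVP, 0.9 kcal/mol away, inside the margin.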